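`COC(=O)c1ccc([S@@:6](=O)[O:5][CH2:9][CH:1]=[CH2:2])cc1>>COC(=O)c1ccc([S:6](=O)([CH2:2][CH:1]=[CH2:9])=[O:5])cc1`

`C[S@:6](=O)[O:5][CH2:9][CH:1]=[CH2:2]>>C[S:6](=O)([CH2:2][CH:1]=[CH2:9])=[O:5]`

Taken from left to right as drawn, each of the two reactions is a [2,3] rearrangement of an allyl sulfinate to an allyl sulfone.

The single change between the two reactions is the group on S6: a 4-(methoxycarbonyl)phenyl group in the 4-(methoxycarbonyl)phenyl member, a methyl group in the methyl member. On the left-hand side of each reaction stands an allyl sulfinate. Its S6 carries that group, an unlabelled oxygen through a double bond and O5 through a single bond; O5 is joined to C9, C9 to C1, and C1 to the terminal carbon C2 through a double bond. S6 is drawn as a stereocentre here. On the right-hand side stands an allyl sulfone, with two doubly bonded oxygens on S6, of which O5 is one, and with the allyl chain attached to S6 through C2. S6 is no stereocentre on this side. The new bond of the right-hand side is C2-S6, and the bond that is gone is C9-O5. C1-C9 rises to a double bond, C2-C1 drops to a single bond, and O5-S6 rises to a double bond. On each side of both reactions the changed group is bonded directly to S6, an atom whose bonds change. The methyl member has its methyl carbon on S6. The 4-(methoxycarbonyl)phenyl member has a ring carbon on S6, and its ester group stands further off, para to S6 on the ring.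

Two reaction energies within 1.0 kcal/mol of each other are too close to call; otherwise the more negative one is named as the lower; one definition serves both members: right-hand side less left-hand side, taken between the reactant and the product, each at its lowest located minimum; the same structures, those optimised at B3LYP-D3(BJ)/def2-SVP, are used at both levels; the four reaction energies are electronic energies, computed for the gas phase.

At B3LYP-D3(BJ)/def2-SVP, 2.5 kcal/mol is computed as the reaction energy of the 4-(methoxycarbonyl)phenyl member, 2.5 kcal/mol as that of the methyl member, one and the same value to the tenth: no lower member is named.

The 4-(methoxycarbonyl)phenyl member's reaction energy at B3LYP-D3(BJ)/def2-TZVP amounts to -11.5 kcal/mol, the methyl member's to -12.7 kcal/mol; the two differ by 1.2 kcal/mol, with the methyl member the lower.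

On paper, the methyl member's reaction forwards and the 4-(methoxycarbonyl)phenyl member's backwards add up to an exchange, whose energy is the methyl member's reaction energy less the 4-(methoxycarbonyl)phenyl member's.

On going from B3LYP-D3(BJ)/def2-SVP to B3LYP-D3(BJ)/def2-TZVP the reaction energy of the 4-(methoxycarbonyl)phenyl member shifts by -14.0 kcal/mol, the one of the methyl member by -15.2 kcal/mol; the difference was 0.0 kcal/mol and becomes -1.2 kcal/mol: a change of 1.2 kcal/mol.

Within the class (97 counted pairs from 65 reactions), this change of level shifts a reaction energy by 14.0 kcal/mol and the difference within a pair by 0.4 kcal/mol, median sizes; in eight pairs out of ten the difference changes by at most 0.8 kcal/mol; 62 pairs can be ranked at B3LYP-D3(BJ)/def2-SVP, and at B3LYP-D3(BJ)/def2-TZVP the ranking is unchanged in 54, reversed in none and lost, as too close, in 8; this pair is one of the pairs counted for the class.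

Looking ahead to the next pair of this class, take the difference as it stands at B3LYP-D3(BJ)/def2-SVP and use that value at B3LYP-D3(BJ)/def2-TZVP: eight pairs out of ten stay within 0.8 kcal/mol; in 54 of the 62 ranked pairs the lower member stays the same; for a single reaction energy the median shift is 14.0 kcal/mol: at least twice a difference's 0.4 kcal/mol; what is measured is the change of level, not the error of either level.

This pair's own difference changes by 1.2 kcal/mol between the two settings, outside the rule's 0.8 kcal/mol; the call is too close at B3LYP-D3(BJ)/def2-SVP; at B3LYP-D3(BJ)/def2-TZVP the lower reaction energy belongs to the methyl member.

How often such an estimate holds was counted on some computed cases of the class; for further cases it may hold less often.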